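A: Start with `CC1(C)C=CNC1`, labelled `C[C:7]1(C)[CH:2]=[CH:8][NH:5][CH2:9]1`. It is a ring of five atoms. C7 is a quaternary carbon that bears two methyl groups. On one side C7 is joined to C2, and C2 is double-bonded to C8. C8 is bonded to N5, which carries one hydrogen. The methylene carbon C9 links N5 back to C7.

B: And the product?

A: It is the open chain `[CH2:9]=[NH+:5]/[CH:8]=[CH:2]\[C-:7](C)C`. The bond C7-C9 breaks, so the ring opens. As drawn, C7 keeps its two methyl groups and takes a formal negative charge, while N5 takes a formal positive charge. C9-N5 rises to a double bond and C9 becomes a terminal methylene end.

B: A single bond is cut, and the two formal charges sit towards opposite ends of the chain. Which atoms take part at the saddle point?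

A: C7, C2, C8, N5 and C9. At the saddle point the reacting atoms form a ring of five atoms.

B: At what level were the structures found?

A: The saddle point and the minima on both sides of it were optimised at B3LYP-D3(BJ)/def2-SVP. The other levels are single points on those structures. A convention comes ahead of the energies: unless something else is named, an energy here is an electronic energy at B3LYP-D3(BJ)/def2-SVP in the gas phase, and a barrier is counted from the minimum at the reactant end of the path.

B: Then my questions. How high is the barrier at the level of the optimisation? What do the other two levels give for the same step? How many kilocalories does the number move when the level changes?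

A: On the heights, keeping the structures of the saddle point and of the minima on both sides as B3LYP-D3(BJ)/def2-SVP gave them, the barrier in electronic energy above the minimum at the reactant end of the path in the gas phase is 50.3 kcal/mol at B3LYP-D3(BJ)/def2-SVP, 56.6 kcal/mol at M06-2X/def2-TZVP and 59.0 kcal/mol at ωB97M-V/def2-TZVP.

B: What about the reaction energies?

A: At the level of the optimisation the calculation gives a reaction energy in electronic energy between the minima at the two ends of the path at B3LYP-D3(BJ)/def2-SVP in the gas phase that comes to 35.9 kcal/mol. Next comes a reaction energy in electronic energy between the minima at the two ends of the path at M06-2X/def2-TZVP//B3LYP-D3(BJ)/def2-SVP in the gas phase that comes to 41.6 kcal/mol. The third level gives a reaction energy in electronic energy between the minima at the two ends of the path at ωB97M-V/def2-TZVP//B3LYP-D3(BJ)/def2-SVP in the gas phase that comes to 45.6 kcal/mol.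

B: Now the shifts of the barrier, in the same order of levels.

A: By the calculation, set against B3LYP-D3(BJ)/def2-SVP, M06-2X/def2-TZVP//B3LYP-D3(BJ)/def2-SVP raises the barrier, counted from the minimum at the reactant end of the path, by 6.2 kcal/mol, both in electronic energy in the gas phase. For the third level, set against B3LYP-D3(BJ)/def2-SVP, ωB97M-V/def2-TZVP//B3LYP-D3(BJ)/def2-SVP raises the barrier, counted from the minimum at the reactant end of the path, by 8.7 kcal/mol, both in electronic energy in the gas phase.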